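Start at the reactant end of the path, before any bond has begun to change. Two molecules are present there, and the reaction as drawn reads `[CH3:5][OH:9].C[C:1](C)=[N:6]c1ccncc1>>[CH2:5]=[O:9].C[CH:1](C)[NH:6]c1ccncc1`. As drawn, from left to right, this step is an uncatalysed transfer of two hydrogens from an alcohol to an imine.

What do you have on the left? The alcohol is methanol, `[CH3:5][OH:9]`. Its carbon, C5, carries three hydrogens, one of them named H5, and its oxygen, O9, carries H9. The imine is `C[C:1](C)=[N:6]c1ccncc1`. Look at its imine carbon, C1: it carries two methyl groups. Now look at its imine nitrogen, N6: its one other substituent is a pyridine ring of six atoms, five carbons and one nitrogen. N6 is attached at the ring carbon opposite the ring nitrogen.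

Where do the two moving hydrogens come from? They come from neighbouring atoms of methanol, C5 and O9. Where do they go? They go to neighbouring atoms of the imine, C1 and N6. Read across the arrow and you can name each bond. H5 leaves C5 and arrives on C1, so H5-C5 breaks and H5-C1 forms. H9 leaves O9 and arrives on N6, so O9-H9 breaks and H9-N6 forms. That gives you two bonds that form and two that break, all in the same step.

And the heavy atoms? C5-O9 rises to a double bond, and C1-N6 drops to a single bond.

What stands at the right-hand end? You find formaldehyde, `[CH2:5]=[O:9]`, in which C5 keeps its two other hydrogens and O9 carries no hydrogen at all. Beside it you find the secondary amine `C[CH:1](C)[NH:6]c1ccncc1`. Here C1 bears its two methyl groups, the former H5 and N6, while N6 bears the former H9, C1 and the pyridine ring, which is drawn the same at both ends of the reaction. Six named atoms carry the whole change: H5, H9, C1, C5, N6 and O9.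

A bond's progress is the share made of its change in Wiberg bond order from end to end of the path; the energies, electronic, in the gas phase, at B3LYP-D3(BJ)/def2-SVP, count from the complex of the two partners. 31.6 kcal/mol up to the saddle point, -0.8 kcal/mol from end to end of the path. The saddle point has H5-C1 at 1.52 Å (bond order 0.32), H9-N6 at 1.11 Å (bond order 0.64), H5-C5 at 1.27 Å (bond order 0.59) and O9-H9 at 1.43 Å (bond order 0.24). The 76 steps of its class, computed alike, have a median of 52% for how far the four forming and breaking bonds have come at the saddle point, and eight of ten lie between 49% and 56%; here it is 54% on the mean: this step lies inside that span. Up to a reaction energy of +3.8 kcal/mol, their median, these steps make up the less uphill half, with saddle points at a median of 50%; the other half at 54%: in this class the bonds have come less far at the saddle points of the less uphill steps; this step is of the less uphill half. Its class beside two others computed alike, in the order of their median reaction energies; each gives that median and the median of how far the bonds have come at the saddle points: 156 steps of the kind a 1,3-dipolar cycloaddition of a nitrile imine to an alkyne: -108.0 kcal/mol, 15%; 68 steps of the kind a [2+2] cycloaddition of two ketenes to a cyclobutane-1,3-dione: -27.8 kcal/mol, 39%; this step's own class, 76 steps: +3.8 kcal/mol, 52%. On a next step of this step's class allow for 4 points to either side of the class's median: eight of ten or more of its steps lie within that; less far the less uphill that next step is.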